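Student: How high is the barrier for `c1ccc([CH:3]=[N+:7]=[N-:1])cc1.C[C:5]#[C:4]c1ccoc1>>C[C:5]1=[C:4](c2ccoc2)[N:1]=[N:7][C@H:3]1c1ccccc1`, and how far along the path does its transition state lie?

Tutor: The forecaster thought of the diazo unit as a three-atom dipole whose two ends would add across the triple bond. That forecaster saw only the structures, and we can walk through its guesses one at a time. Let us begin with the drawing.

The step drawn here, read from left to right, is a 1,3-dipolar cycloaddition of a diazo compound to an alkyne. Partner A is `[N-:1]=[N+:7]=[CH:3]c1ccccc1`, which bears N1, C3 and N7, and partner B is `C[C:5]#[C:4]c1ccoc1`, which bears C4 and C5. On the drawing, C3 bears the phenyl ring, C4 bears the furan ring and C5 bears the methyl group. Two bonds form, C3-C5 and N1-C4, and the product ring holds five atoms: C3, C5, C4, N1 and N7. In that ring C4 and C5 are joined by a double bond, and so are N1 and N7, while C3-N7 drops to a single bond.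

Now the forecaster's thoughts on the lengths. The forecaster reasoned that the carbon end of the diazo unit would be the nucleophilic end. It reasoned that the phenyl ring on C3 would stabilise the dipole and spread its charge. The forecaster concluded that C3-C5 should be the more advanced of the two new bonds. The nitrogen end was thought to be less nucleophilic, and the forecaster assumed that the furan ring would make C4 slightly less electrophilic. So N1-C4 should lag and should be markedly longer at the transition state.

On the height of the climb, the forecaster reasoned that an internal alkyne with no strong acceptor should be a modest dipolarophile. It reasoned that phenyl conjugation would make the diazo compound somewhat less reactive than a bare one. The alkyne would also have to bend its substituents out of line, and the forecaster expected that to cost energy. Some entropy loss should still remain when the complex tightens. Because the bonds should still be long and the alkyne only slightly bent, the forecaster expected an early transition state.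

With those thoughts laid out, we can turn to the computed structures. Take the new carbon-carbon bond, where the calculation has C3-C5 at 1.50 Å at the product end of the path. Back along the path stands C3-C5 at 2.26 Å at the transition state. The forecast of 2.25 Å for C3-C5 is 0.01 Å shorter than the calculated value and counts as a hit. For the nitrogen-carbon bond, the optimised structures have N1-C4 at 1.44 Å at the product end of the path and N1-C4 at 2.29 Å at the transition state. The forecast of 2.55 Å for N1-C4 is 0.26 Å longer than the calculated value.

With both lengths in hand, let us follow the bonds along the path. One convention comes in here: the bond orders are of Wiberg's kind, in the IAO basis and the charges are IAO charges, at B3LYP-D3(BJ)/def2-SVP. Along the path the bonds change in one stage. Look at the two new bonds: the bond order of C3-C5 at the transition state, 0.29, and that of N1-C4, 0.26, are about the same. C3-C5 stands at 29% of its change in bond order at the transition state, and N1-C4 stands at 24% of its change in bond order. The bonds already present in the partners deserve a look too, with a C3-N7 bond order of 1.26, a C5-C4 bond order of 2.41 and an N1-N7 bond order of 2.28. The two forming bonds have made 27% of their change in bond order on average. The blind forecast that the transition state would be early holds: the transition state is early.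

Before the energies, take the frontier orbitals of each partner. Partner A brings the HOMO of partner A at -5.6 eV at B3LYP-D3(BJ)/def2-SVP and the LUMO of partner A at -1.7 eV at B3LYP-D3(BJ)/def2-SVP. Partner B brings the HOMO of partner B at -6.1 eV at B3LYP-D3(BJ)/def2-SVP and the LUMO of partner B at -0.3 eV at B3LYP-D3(BJ)/def2-SVP. The gap from the HOMO of partner B to the LUMO of partner A at B3LYP-D3(BJ)/def2-SVP, 4.4 eV, is smaller than the gap from the HOMO of partner A to the LUMO of partner B at B3LYP-D3(BJ)/def2-SVP, 5.3 eV.

That leaves the height of the climb, and one convention for every energy from here on: unless something else is named, barriers are counted from the complex of the two partners and given in free energy (low modes after Grimme, 1 atm), in the gas phase, at B3LYP-D3(BJ)/def2-TZVP//B3LYP-D3(BJ)/def2-SVP. The step carries a -32.9 kcal/mol reaction energy at B3LYP-D3(BJ)/def2-TZVP//B3LYP-D3(BJ)/def2-SVP in the gas phase, in free energy (low modes after Grimme, 1 atm), between the minima at the two ends of the path. For the climb itself, with the saddle point and the minima on both sides kept as optimised at B3LYP-D3(BJ)/def2-SVP, the barrier in free energy (low modes after Grimme, 1 atm) above the complex of the two partners in the gas phase comes to 22.8 kcal/mol at B3LYP-D3(BJ)/def2-SVP, 25.0 kcal/mol at M06-2X/6-311+G(d,p), 26.3 kcal/mol at M06-2X/def2-TZVP, 25.9 kcal/mol at ωB97X-D/6-311+G(d,p) and 23.9 kcal/mol at B3LYP-D3(BJ)/def2-TZVP. The blind forecast of 24.0 kcal/mol for the barrier in free energy (low modes after Grimme, 1 atm) above the complex of the two partners at B3LYP-D3(BJ)/def2-TZVP//B3LYP-D3(BJ)/def2-SVP in the gas phase lies 0.1 kcal/mol over the calculated value and counts as a hit. For steps of this kind the more reliable ωB97M-V/def2-TZVP puts the reaction energy about 8 kcal/mol lower than B3LYP-D3(BJ)/def2-TZVP does, which would make it about -41 kcal/mol in free energy for this step.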